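Note to self: read the drawing first. `[CH:4]#[N+:2][NH-:3]` has one hydrogen on C4 and one on N3, and nothing else on either end; N2 sits between them with the formal plus charge, and N3 has the formal minus. `C[C:9](C1CCCC1)=[CH2:6]` has two unlike ends on its double bond: C6 is a bare methylene, while C9 carries a methyl group and a cyclopentyl ring.

So there is a fork, and it is only about which end meets which. On the substituted carbon at nitrogen path, `[CH:4]#[N+:2][NH-:3].C[C:9](C1CCCC1)=[CH2:6]>>C[C@:9]1(C2CCCC2)[NH:3][N:2]=[CH:4][CH2:6]1`, C4-C6 and N3-C9 form, giving `C[C@@]1(C2CCCC2)CC=NN1`. On the substituted carbon at carbon path, `[CH:4]#[N+:2][NH-:3].C[C:9](C1CCCC1)=[CH2:6]>>C[C@:9]1(C2CCCC2)[CH:4]=[N:2][NH:3][CH2:6]1`, C4-C9 and N3-C6 form, giving `C[C@:9]1(C2CCCC2)[CH:4]=[N:2][NH:3][CH2:6]1`. In both, C6-C9 drops to a single bond, N2-C4 drops from a triple to a double bond and a five-membered ring closes, with C9 as a quaternary ring carbon.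

What should decide between them? The forecaster reasoned that the filled frontier orbital of the three-atom unit would be largest on C4. It reasoned that the empty orbital of the double bond would be largest on C6, the end without substituents. The forecaster pictured C4 arriving at C9 on the other path, and it expected close contact there with the methyl group and the cyclopentyl ring. It expected that both groups would sit further from the incoming unit where C9 meets N3. The forecaster expected that the substituted carbon at nitrogen path would have the lower barrier, and it guessed a size for the gap between the two.

Ground rule for the energies: unless the sentence names something else, read every energy as electronic energy at ωB97M-V/def2-TZVP on geometries from B3LYP-D3(BJ)/def2-SVP in the gas phase and every barrier as measured from the separated molecules. On the ordering of the two barriers, the blind forecast that the substituted carbon at nitrogen path would have the lower barrier holds: the barrier in electronic energy above the separated molecules at ωB97M-V/def2-TZVP//B3LYP-D3(BJ)/def2-SVP in the gas phase on the substituted carbon at carbon path, 10.9 kcal/mol, is higher than that on the substituted carbon at nitrogen path, 8.5 kcal/mol. The blind forecast of 4.0 kcal/mol for the gap by which the substituted carbon at nitrogen path would lie below the other, both barriers taken in electronic energy above the separated molecules at ωB97M-V/def2-TZVP//B3LYP-D3(BJ)/def2-SVP in the gas phase, came out 1.6 kcal/mol too large, which counts as a hit.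

Now each path up to its saddle point. At both transition states the reacting atoms form a ring of five atoms. Take the route to `C[C@@:9]1(C2CCCC2)[CH2:6][CH:4]=[N:2][NH:3]1` first: the optimised structure has lengths of 2.27 Å for C4-C6 and 2.54 Å for N3-C9 at the transition state of the substituted carbon at nitrogen path. The route to `C[C@:9]1(C2CCCC2)[CH:4]=[N:2][NH:3][CH2:6]1` has its saddle point with lengths of 2.29 Å for C4-C9 and 2.40 Å for N3-C6 at the transition state of the substituted carbon at carbon path.

Setting the two barriers side by side, the barrier in electronic energy above the separated molecules at ωB97M-V/def2-TZVP//B3LYP-D3(BJ)/def2-SVP in the gas phase of the substituted carbon at carbon path lies 2.4 kcal/mol above that of the substituted carbon at nitrogen path. The substituted carbon at nitrogen path is favoured over the substituted carbon at carbon path, of the paths computed.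

What differs at the two saddle points, then? A definition before any charges: by bond order is meant the Wiberg bond order in the IAO basis, by charge the IAO charge, at B3LYP-D3(BJ)/def2-SVP. On timing, the transition state is early in both paths. At the carbon terminus of the three-atom unit, the charge on C4 at the transition state of the substituted carbon at nitrogen path, -0.15 e, and that at the transition state of the substituted carbon at carbon path, -0.15 e, are about the same. At the other terminus, the charge on N3 at the transition state of the substituted carbon at carbon path, -0.35 e, is more positive than that at the transition state of the substituted carbon at nitrogen path, -0.39 e. The two carbons of the old double bond carry -0.32 e on C6 at the transition state of the substituted carbon at nitrogen path and 0.06 e on C9. On the other path the same two carbons carry -0.29 e on C6 at the transition state of the substituted carbon at carbon path and 0.01 e on C9.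

Past the saddle points come the two ring products, and in the calculation the reaction energy in electronic energy between the separate, relaxed molecules of the two sides at ωB97M-V/def2-TZVP//B3LYP-D3(BJ)/def2-SVP in the gas phase on the substituted carbon at nitrogen path, -69.4 kcal/mol, is lower than that on the substituted carbon at carbon path, -66.0 kcal/mol.

One check remains, with the method used for the geometries: the barrier in electronic energy above the separated molecules at B3LYP-D3(BJ)/def2-SVP in the gas phase on the substituted carbon at carbon path, 7.5 kcal/mol, is higher than that on the substituted carbon at nitrogen path, 4.7 kcal/mol.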